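A: In `CC(C)(C)[C:8]1=[CH:4][CH2:3][S:2](=O)(=O)[CH2:6]1` a tert-butyl group sits on C8, and C8 is joined to C4 by the ring double bond. C3 and C6 are the methylene carbons on S2, which bears two oxygens.

B: What has to change?

A: C3-S2 and C6-S2 break. C3-C4 and C8-C6 rise to double bonds, and C4-C8 drops to a single bond. The products are `C=CC(=C)C(C)(C)C` and `O=S=O`.

B: What would a forecaster make of that from the structures alone?

A: The forecaster pictured a retro-addition in which both carbon-sulfur bonds broke in concert. The forecaster judged the tert-butyl group mostly a spectator, so it expected a barrier close to that of the parent system. The forecaster reasoned that the step would trade two rather weak carbon-sulfur bonds for a strong new pi system and a very stable small molecule. It concluded that this gain should outweigh the bond loss, so the reaction energy should be negative.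

B: Fix the terms, then give me the climb.

A: What follows is electronic energy at ωB97M-V/def2-TZVP on geometries from B3LYP-D3(BJ)/def2-SVP in the gas phase wherever nothing else is named, with each barrier counted from the reactant at its lowest located minimum. The extrusion faces a barrier in electronic energy above the reactant at its lowest located minimum at ωB97M-V/def2-TZVP//B3LYP-D3(BJ)/def2-SVP in the gas phase that comes to 35.8 kcal/mol. The blind forecast of 35.0 kcal/mol for the barrier in electronic energy above the reactant at its lowest located minimum at ωB97M-V/def2-TZVP//B3LYP-D3(BJ)/def2-SVP in the gas phase lies 0.8 kcal/mol under the calculated value and counts as a hit.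

B: And the step as a whole?

A: The calculation finds a reaction energy in electronic energy between the separate, relaxed molecules of the two sides at ωB97M-V/def2-TZVP//B3LYP-D3(BJ)/def2-SVP in the gas phase that comes to 21.8 kcal/mol. The blind forecast of -4.0 kcal/mol for the reaction energy in electronic energy between the separate, relaxed molecules of the two sides at ωB97M-V/def2-TZVP//B3LYP-D3(BJ)/def2-SVP in the gas phase lies 25.8 kcal/mol under the calculated value.

B: Back to the saddle point. What about zero-point energy?

A: The step then shows a barrier in electronic energy with zero-point energy above the reactant at its lowest located minimum at ωB97M-V/def2-TZVP//B3LYP-D3(BJ)/def2-SVP in the gas phase that comes to 33.8 kcal/mol.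

B: Enthalpy?

A: There it has a barrier in enthalpy above the reactant at its lowest located minimum at ωB97M-V/def2-TZVP//B3LYP-D3(BJ)/def2-SVP in the gas phase that comes to 34.1 kcal/mol.

B: Free energy?

A: The harmonic treatment yields a barrier in free energy (harmonic, 1 atm) above the reactant at its lowest located minimum at ωB97M-V/def2-TZVP//B3LYP-D3(BJ)/def2-SVP in the gas phase that comes to 32.9 kcal/mol, and the other standard state yields a barrier in free energy (harmonic, 1 M) above the reactant at its lowest located minimum at ωB97M-V/def2-TZVP//B3LYP-D3(BJ)/def2-SVP in the gas phase that comes to 32.9 kcal/mol.

B: What is the treatment of low modes after Grimme?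

A: It places each vibration's entropy between that of a harmonic oscillator and that of a free rotor, the softer the vibration the closer to the rotor, and it keeps zero-point energy and enthalpy harmonic. With it the calculation arrives at a barrier in free energy (low modes after Grimme, 1 atm) above the reactant at its lowest located minimum at ωB97M-V/def2-TZVP//B3LYP-D3(BJ)/def2-SVP in the gas phase that comes to 33.1 kcal/mol, and at the other standard state at a barrier in free energy (low modes after Grimme, 1 M) above the reactant at its lowest located minimum at ωB97M-V/def2-TZVP//B3LYP-D3(BJ)/def2-SVP in the gas phase that comes to 33.1 kcal/mol.

B: Now the same geometries at other levels.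

A: With the saddle point and the minima on both sides kept as optimised at B3LYP-D3(BJ)/def2-SVP, the barrier in electronic energy above the reactant at its lowest located minimum in the gas phase comes to 20.9 kcal/mol at B3LYP-D3(BJ)/def2-SVP, 24.1 kcal/mol at B3LYP-D3(BJ)/6-31G(d), 33.8 kcal/mol at M06-2X/def2-TZVP, 36.0 kcal/mol at ωB97X-D/def2-TZVP and 35.8 kcal/mol at ωB97M-V/def2-TZVP.

B: Counted against the level of the geometry?

A: In electronic energy in the gas phase, the change from B3LYP-D3(BJ)/def2-SVP to B3LYP-D3(BJ)/6-31G(d)//B3LYP-D3(BJ)/def2-SVP raises the barrier, counted from the reactant at its lowest located minimum, by 3.2 kcal/mol. Next, in electronic energy in the gas phase, the change from B3LYP-D3(BJ)/def2-SVP to M06-2X/def2-TZVP//B3LYP-D3(BJ)/def2-SVP raises the barrier, counted from the reactant at its lowest located minimum, by 12.9 kcal/mol. Then, in electronic energy in the gas phase, the change from B3LYP-D3(BJ)/def2-SVP to ωB97X-D/def2-TZVP//B3LYP-D3(BJ)/def2-SVP raises the barrier, counted from the reactant at its lowest located minimum, by 15.1 kcal/mol.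

B: And the continuum models, to finish?

A: There are two for each of two solvents. Going from the gas phase to a conductor-like polarizable continuum model of acetonitrile at B3LYP-D3(BJ)/def2-SVP, in electronic energy, raises the barrier, counted from the reactant at its lowest located minimum, by 1.6 kcal/mol, and going from the gas phase to the SMD (solvation model based on density) continuum model of acetonitrile at B3LYP-D3(BJ)/def2-SVP, in electronic energy, raises the barrier, counted from the reactant at its lowest located minimum, by 1.7 kcal/mol. Then, going from the gas phase to a conductor-like polarizable continuum model of toluene at B3LYP-D3(BJ)/def2-SVP, in electronic energy, moves the barrier, counted from the reactant at its lowest located minimum, by 1.0 kcal/mol, which counts as about the same, and going from the gas phase to the SMD (solvation model based on density) continuum model of toluene at B3LYP-D3(BJ)/def2-SVP, in electronic energy, raises the barrier, counted from the reactant at its lowest located minimum, by 1.1 kcal/mol.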